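Start with what is drawn. In `c1ccc([CH:4]=[N+:9]=[N-:8])cc1` the carbon C4 carries a phenyl ring and a hydrogen, and it is joined to N9, which is joined to the end nitrogen N8. In `NC(=O)[CH:6]=[CH2:5]` the alkene carbon C6 carries the amide group, while C5 is a plain methylene end. The product `NC(=O)[C@@H:6]1[C@H:4](c2ccccc2)[N:9]=[N:8][CH2:5]1` is a ring of five atoms. C4-C6 forms and N8-C5 forms, so the phenyl and amide groups end up on neighbouring ring carbons. C6-C5 drops to a single bond, and so does C4-N9.

How high should the climb be? The forecaster reasoned that the phenyl group lifts the highest filled level of the diazo partner. It reasoned that the amide group brings down the lowest empty level of the alkene, so that the two partners would be well paired. An alkene with one substituent should also ask little of the approach, and a moderate barrier was expected. For the reaction energy, the forecaster argued that two pi bonds are traded for two sigma bonds in an unstressed ring, which should release a lot of energy. It thought that the lost conjugation between phenyl ring and diazo unit would take some of that back, and that the weak nitrogen-nitrogen double bond left in the ring would do likewise.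

A word on conventions: the level is ωB97M-V/def2-TZVP//B3LYP-D3(BJ)/def2-SVP in the gas phase and the energies are given in electronic energy, unless something else is named; a barrier is counted from the separated molecules. For this saddle point, in which the amide carbonyl group is s-trans to the reacting C6-C5 double bond, with the saddle point and the minima on both sides kept as optimised at B3LYP-D3(BJ)/def2-SVP, the barrier in electronic energy above the separated molecules in the gas phase comes to 8.5 kcal/mol at B3LYP-D3(BJ)/def2-SVP, 11.5 kcal/mol at M06-2X/6-311+G(d,p), 10.0 kcal/mol at PBE0-D3(BJ)/def2-TZVP, 12.6 kcal/mol at ωB97X-D/6-311+G(d,p) and 12.6 kcal/mol at ωB97M-V/def2-TZVP. On the height of the climb, the blind forecast of 13.0 kcal/mol for the barrier in electronic energy above the separated molecules at ωB97M-V/def2-TZVP//B3LYP-D3(BJ)/def2-SVP in the gas phase was 0.4 kcal/mol too high, which counts as a hit. The ring closure comes out with a -36.3 kcal/mol reaction energy in electronic energy between the separate, relaxed molecules of the two sides at ωB97M-V/def2-TZVP//B3LYP-D3(BJ)/def2-SVP in the gas phase. The blind forecast of -40.0 kcal/mol for the reaction energy in electronic energy between the separate, relaxed molecules of the two sides at ωB97M-V/def2-TZVP//B3LYP-D3(BJ)/def2-SVP in the gas phase was 3.7 kcal/mol too low.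

Now the same geometries at other levels, each set against the geometry's own. Going from B3LYP-D3(BJ)/def2-SVP to PBE0-D3(BJ)/def2-TZVP//B3LYP-D3(BJ)/def2-SVP, in electronic energy in the gas phase, raises the barrier, counted from the separated molecules, by 1.5 kcal/mol. Next, going from B3LYP-D3(BJ)/def2-SVP to M06-2X/6-311+G(d,p)//B3LYP-D3(BJ)/def2-SVP, in electronic energy in the gas phase, raises the barrier, counted from the separated molecules, by 3.0 kcal/mol. Then, going from B3LYP-D3(BJ)/def2-SVP to ωB97X-D/6-311+G(d,p)//B3LYP-D3(BJ)/def2-SVP, in electronic energy in the gas phase, raises the barrier, counted from the separated molecules, by 4.1 kcal/mol.

The surroundings come last. For toluene, going from the gas phase to a conductor-like polarizable continuum model of toluene at B3LYP-D3(BJ)/def2-SVP, in electronic energy, moves the barrier, counted from the separated molecules, by 0.8 kcal/mol, which counts as about the same. With the other toluene model, going from the gas phase to the SMD (solvation model based on density) continuum model of toluene at B3LYP-D3(BJ)/def2-SVP, in electronic energy, moves the barrier, counted from the separated molecules, by 0.8 kcal/mol, which counts as about the same. For acetonitrile, going from the gas phase to a conductor-like polarizable continuum model of acetonitrile at B3LYP-D3(BJ)/def2-SVP, in electronic energy, raises the barrier, counted from the separated molecules, by 1.4 kcal/mol. Finally, going from the gas phase to the SMD (solvation model based on density) continuum model of acetonitrile at B3LYP-D3(BJ)/def2-SVP, in electronic energy, moves the barrier, counted from the separated molecules, by 0.9 kcal/mol, which counts as about the same.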